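What could the forecaster see? The structures, the bonds that change, the level and the medium. What could it not see? Any number from the calculation. I start from the same place. Here is the step as drawn: `Clc1ccccc1-[c:7]1[cH:1][cH:9][c:6]([O:12][CH2:5][CH:13]=[CH2:11])[cH:4][cH:2]1>>Clc1ccccc1[C:7]1=[CH:1][C@H:9]([CH2:11][CH:13]=[CH2:5])[C:6](=[O:12])[CH:4]=[CH:2]1`. As drawn, from left to right, this step is a Claisen-type [3,3]-sigmatropic rearrangement of an allyl vinyl or allyl aryl ether, sulfide or amine.

I read the reactant. C6 of the reacting ring carries O12. O12 carries the allyl chain: C5, then C13, then C11, with a double bond between C13 and C11. C9 is a ring neighbour of C6. C7 stands across the ring from C6 and carries the chlorophenyl group.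

Now the product. C9-C11 forms. O12-C5 breaks. C6-O12 rises to a double bond. C13-C11 drops to a single bond. C5-C13 rises to a double bond. In the ring, C9-C6 and C9-C1 drop to single bonds. C1-C7 and C2-C4 rise to double bonds. C9 now carries a hydrogen and the allyl chain, and C6 is a ketone carbon.

I turn to the forecaster's reasoning. The forecaster reasoned that the step would cost the reacting ring its benzene character. The forecaster expected only a small electronic effect from the chlorophenyl group on C7. The forecaster judged that the plain allyl group would give no acceleration. The forecaster inferred a barrier from those points.

On the bonds, the forecaster reasoned that the ring would resist the new bond until the oxygen had begun to release the allyl group. The forecaster expected O12-C5 to be stretched at the transition state. C9-C11 would still be long there. The forecaster expected both bonds to stand near the middle of their change. The ring should have lost only part of its benzene character at that point. The forecaster concluded that the transition state would be central.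

Now I take the calculation, one item at a time. I begin with the height of the step, and that needs a convention: energies are given in free energy (low modes after Grimme, 1 M) at B3LYP-D3(BJ)/def2-SVP in the gas phase, unless something else is named, and a barrier is counted from the minimum at the reactant end of the path. For the climb, the calculation gives a barrier of 32.3 kcal/mol in free energy (low modes after Grimme, 1 M) above the minimum at the reactant end of the path at B3LYP-D3(BJ)/def2-SVP in the gas phase. The blind forecast of 33.0 kcal/mol for the barrier in free energy (low modes after Grimme, 1 M) above the minimum at the reactant end of the path at B3LYP-D3(BJ)/def2-SVP in the gas phase lies 0.7 kcal/mol over the calculated value and counts as a hit. The step ends with a reaction energy of 11.4 kcal/mol in free energy (low modes after Grimme, 1 M) between the minima at the two ends of the path at B3LYP-D3(BJ)/def2-SVP in the gas phase.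

Next, the saddle point. Six of the labelled atoms form a ring there. Its shape is a chair.

I take the carbon-oxygen bond. The optimised structures have O12-C5 at 1.42 Å at the reactant end of the path and O12-C5 at 2.15 Å at the transition state. The forecast of 2.00 Å for O12-C5 is 0.15 Å shorter than the calculated value and counts as a hit.

Then the new carbon-carbon bond, with C9-C11 at 2.21 Å. The forecast of 2.20 Å for C9-C11 is 0.01 Å shorter than the calculated value and counts as a hit. The finished bond comes out as C9-C11 at 1.57 Å at the product end of the path.

I need one more convention: charges are IAO charges and bond orders are Wiberg bond orders in the IAO basis. The saddle point carries a bond order of 0.28 for O12-C5 at the transition state and a bond order of 0.36 for C9-C11. Around the ring I find a bond order of 1.16 for C9-C6, a bond order of 1.28 for C9-C1 and a bond order of 1.60 for C2-C4. The allyl chain has a bond order of 1.52 for C5-C13 and a bond order of 1.42 for C13-C11.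

Charge next. The oxygen carries -0.33 e on O12 at the reactant end of the path and -0.45 e on O12 at the transition state. Its old partner carries -0.04 e on C5 at the reactant end of the path and -0.15 e on C5 at the transition state.

How far has each bond come? O12-C5 stands at 71% of its change in bond order. C9-C11 stands at 39% of its change in bond order. The forecaster expected both bonds near the middle of their change, but O12-C5 has come further than that. At the transition state, C9-C11 is less advanced than O12-C5. Now the sequence along the path. Along the path O12-C5 changes before C9-C11. Along the path the bonds change in one stage. The calculation assigns a synchronicity of 0.71 at the transition state. On average the two forming and breaking bonds stand at 55% of their change in bond order at the transition state. The blind forecast that the transition state would be central holds: this is a central transition state.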